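The two partners are `C[CH:1]=O` and `N[CH:9]=[O:3]`, and the product is `C[C:1](=O)[O:3][CH2:9]N`. In the aldehyde, C1 is a carbonyl carbon that carries a methyl group, a doubly bonded oxygen and the hydrogen H1. In the amide, C9 carries an amino group and one hydrogen of its own, and it is doubly bonded to O3. In the product, O3 bridges C1 and C9, the carbonyl oxygen of C1 is kept, and the former H1 sits on C9 next to the amino group. Reading the two sides against each other gives the list of changes. C1-O3 forms. H1-C9 forms. C1-H1 breaks. C9-O3 drops to a single bond. The atoms C1, H1, C9 and O3 are thus linked in a closed loop of changing bonds, and at the transition state the reacting atoms form a ring of four atoms.

Several things are left open by the drawing. How high does the energy stand along the way, and where on the path is its top? Does the hydrogen leave C1 as it arrives at C9, or are these two separate events? Does the path pass through one stage or through several?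

Two conventions are needed for the walk along the path: bond orders are Wiberg bond orders in the IAO basis and charges are IAO charges, and what follows is electronic energy at B3LYP-D3(BJ)/def2-SVP in the gas phase wherever nothing else is named, with each barrier counted from the complex of the two partners.

The place to begin is the reactant end of the stretch, with attention to the distance between O3 and C1, the distance between H1 and C9, and the bond that still holds the hydrogen. In the calculation, 1% into the stretch of the path in which the bonds change, the electronic energy at B3LYP-D3(BJ)/def2-SVP in the gas phase stands at 24.1 kcal/mol above the complex of the two partners; H1-C9 is 2.10 Å long (bond order 0.02), C1-O3 is 2.04 Å long (0.13), C1-H1 is 1.13 Å long (0.86).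

The next thing to look for is the top of the profile. According to the computed path, the transition state lies at 43% of the stretch of the path in which the bonds change, and judged by how far the bond changes have come, the transition state is central. The four-membered arrangement there costs a barrier in electronic energy above the complex of the two partners at B3LYP-D3(BJ)/def2-SVP in the gas phase that comes to 55.3 kcal/mol. A single-point energy on the same geometry yields a barrier in electronic energy above the complex of the two partners at ωB97M-V/def2-TZVP//B3LYP-D3(BJ)/def2-SVP in the gas phase that comes to 56.8 kcal/mol.

Beyond the top, the same three contacts are the ones to inspect again, now with the question of where the hydrogen resides and what links O3 to C1. On the product side, 75% into the stretch of the path in which the bonds change, the electronic energy at B3LYP-D3(BJ)/def2-SVP in the gas phase stands at 23.3 kcal/mol above the complex of the two partners; H1-C9 is 1.12 Å long (bond order 0.89), C1-O3 is 1.46 Å long (0.87), C1-H1 is 1.95 Å long (0.02).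

There remains the shape of the path and the manner of the hydrogen transfer. As to the shape, the path runs in one stage. As to the hydrogen, along the path C1-H1 and H1-C9 change together.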